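`FC(F)(F)C(F)(F)[CH:9]=[CH2:6].CC(C)[C:5](=[O:10])[O:3][OH:4]>>FC(F)(F)C(F)(F)[C@@H:9]1[CH2:6][O:4]1.CC(C)[C:5]([OH:10])=[O:3]`

`FC(F)(F)C(F)(F)[CH:9]=[CH2:6].N#Cc1cccc([C:5](=[O:10])[O:3][OH:4])c1>>FC(F)(F)C(F)(F)[C@H:9]1[CH2:6][O:4]1.N#Cc1cccc([C:5]([OH:10])=[O:3])c1`

Each of the two reactions drawn here, read from left to right, is an epoxidation of an alkene by a peracid (the Prilezhaev reaction).

The single change between the two structures lies on C5: in the isopropyl member this carbon carries an isopropyl group, and in the 3-cyanophenyl member it carries a benzene ring with a cyano group meta to C5. The alkene is the same molecule in both members. C6 is its methylene end, joined by the double bond to C9, and C9 carries one hydrogen and a pentafluoroethyl group. The oxidant in each member is a peracid: C5 is double-bonded to O10 and single-bonded to O3, O3 is bonded to O4, and O4 carries H4.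

The bond changes are the same in the two reactions. Three bonds form, C6-O4, C9-O4 and H4-O10, and two break, O4-O3 and O4-H4. C6-C9 drops to a single bond, C5-O10 drops to a single bond, and O3-C5 rises to a double bond. The changed group is attached directly to C5, an atom that keeps its three neighbours while its two bonds to oxygen change order. C5 is in turn bonded to O3, one end of the breaking O4-O3 bond. The cyano group of the 3-cyanophenyl member stands further off, on the ring.

The products are an epoxide, a three-membered ring bearing the pentafluoroethyl group, and a carboxylic acid that keeps the group of its member.

The numbers compared are electronic energies in the gas phase; no structure is optimised anew for either level: the geometries are those of B3LYP-D3(BJ)/def2-SVP; a barrier means, for both members, the height above the separated molecules; at 1.0 kcal/mol or less a gap counts as too close to call. At B3LYP-D3(BJ)/def2-SVP the calculation gives 17.6 kcal/mol for the isopropyl member and 15.7 kcal/mol for the 3-cyanophenyl member; between the two lies a gap of 1.9 kcal/mol, the 3-cyanophenyl member being the lower. At B3LYP-D3(BJ)/def2-TZVP one finds a barrier of 20.7 kcal/mol for the isopropyl member and of 19.3 kcal/mol for the 3-cyanophenyl member, a gap of 1.4 kcal/mol with the 3-cyanophenyl member as the lower. The isopropyl member's barrier moves by +3.1 kcal/mol from B3LYP-D3(BJ)/def2-SVP to B3LYP-D3(BJ)/def2-TZVP, the 3-cyanophenyl member's by +3.6 kcal/mol; the gap, the 3-cyanophenyl member's barrier less the isopropyl member's, goes from -1.9 kcal/mol to -1.4 kcal/mol: a move of 0.5 kcal/mol. Over 551 counted pairs, made of 404 reactions of this class, a barrier's move has a median size of 1.8 kcal/mol, a gap's move one of 0.5 kcal/mol, and eight of ten gaps move by no more than 1.0 kcal/mol; among the 390 pairs with a called gap at B3LYP-D3(BJ)/def2-SVP the order is the same at B3LYP-D3(BJ)/def2-TZVP for 355, the other way round for none and too close to call for 35; this pair is one of those counted. Turning to a further pair of the class, the gap at B3LYP-D3(BJ)/def2-TZVP is usually found within 1.0 kcal/mol of the gap at B3LYP-D3(BJ)/def2-SVP; a barrier by itself moves by 1.8 kcal/mol in the median, at least twice as far as a gap (0.5 kcal/mol); these numbers leave aside how near either level comes to the truth. This pair's own move of the gap, 0.5 kcal/mol, lies within the 1.0 kcal/mol that covers eight cases of ten; and the order stands: the lower barrier is the 3-cyanophenyl member's at B3LYP-D3(BJ)/def2-SVP and at B3LYP-D3(BJ)/def2-TZVP.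

How often such an estimate holds was counted on some computed cases of the class; for further cases it may hold less often.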